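What can be read before anything is computed? The structures can: `O=C(Nc1snc(n1)SC[CH:7]=[CH2:5])Nc1ccc(Cl)c(c1)C(F)(F)F.[O-:4][N+:8]#[C:6]C1CCCCC1>>C([C@H:7]1[O:4][N:8]=[C:6]([CH2:5]1)C1CCCCC1)Sc1nsc(n1)NC(=O)Nc1cc(c(cc1)Cl)C(F)(F)F`. As drawn, the step is a cycloaddition of a nitrile oxide to a terminal alkene. In the substrate, C7 is the inner alkene carbon, bonded to the methylene group on sulfur, and C5 is the terminal carbon. The cyclohexyl nitrile oxide offers the chain C6, N8 and O4, with its cyclohexyl ring on C6. In the product, the new bonds are C5-C6 and C7-O4, C5-C7 becomes single, and C6-N8 goes from triple to double. The product carries a new five-membered ring.

What could a reader of these drawings claim, and on what grounds? The forecaster was given the structures, the bonds that change, the method and the questions, but no number. The forecaster judged the alkene to be unactivated. It reasoned that the allylic sulfur would have only a mild effect, and that the thiadiazole, urea and aryl parts would lie too far off to alter the electronics much. The cyclohexyl group should only slightly raise the frontier levels of the dipole. The forecaster reasoned that the linear dipole would have to bend substantially, and that a large driving force would act on the reaction. It thought that dispersion contact between the substrate and the cyclohexyl ring would lower the barrier. It also thought that attraction between the dipole and the sulfur or heteroaryl part would help. The forecaster pictured an early transition state. It expected C5-C6 to be the shorter of the two forming bonds, because O4 would approach the more substituted carbon.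

Each of these claims needs a number. Both geometries and energies come from OrbMol v2, which is a neural network potential. The potential aims to copy ωB97M-V with def2-TZVPD. Geometries and energies both include a correction from a small network taught on related steps at the potential's target DFT level. The scale is gas-phase electronic energy, from the isolated molecules.

How high does the barrier lie? The calculation puts the step at a barrier of 11.6 kcal/mol. The blind guess of 11.0 kcal/mol for the barrier proved 0.6 kcal/mol too low. What separates the two sides in energy? Here the answer is a -51.8 kcal/mol reaction energy between the separated, relaxed molecules of the two sides. A single initial conformer stands behind the barrier.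

Next comes the geometry of the saddle point, and with it a definition. GFN2-xTB provided both the charges and the Wiberg bond orders. What has become of the bonds of the reactants there? The optimised structure has a bond order of 1.69 for C5-C7 at the transition state, a bond order of 2.11 for C6-N8 and a bond order of 1.36 for N8-O4.

How close do C5 and C6 stand? For comparison, the product has C5-C6 of length 1.51 Å in the path's last minimum. The transition state shows a bond order of 0.27 for C5-C6 at the saddle point alongside C5-C6 measuring 2.17 Å at the saddle. The guess of 2.25 Å for C5-C6 turned out 0.08 Å too long.

And what of C7 and O4? In the product one finds C7-O4 at 1.44 Å at the product end of the path. The saddle point has a bond order of 0.18 for C7-O4 in the transition structure alongside C7-O4 measuring 2.28 Å at the saddle. The forecast of 2.40 Å for C7-O4 was 0.12 Å too long.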